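The bonds to be made can be read from the labels of `COC(=O)[N:1]=[N+:2]=[N-:3].Brc1ccc([C:6]#[CH:5])cc1>>COC(=O)[n:1]1[n:2][n:3][cH:5][c:6]1-c1ccc(Br)cc1`: N1-C6 is a new bond, and N3-C5 is a new bond. Nothing is drawn as breaking outright. N1 keeps its ester group, C6 carries the bromophenyl ring, and C5 carries a hydrogen. In the starting molecules C6-C5 is drawn as a triple bond and N2-N3 as a double bond. The product holds one five-membered ring of three nitrogens and two carbons.

The step drawn here, read from left to right, is a 1,3-dipolar cycloaddition of an azide to an alkyne.

Where does the saddle point between the two molecules lie? Its geometry and those of the minima on both sides were optimised at B3LYP-D3(BJ)/def2-SVP. The two other levels in this account are single points on those geometries.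

That leaves two questions open. What does leaving the geometry's own level do to the barrier, and what height and reaction energy does each level give? Unless something else is named, an energy here is an electronic energy at B3LYP-D3(BJ)/def2-SVP in the gas phase and a barrier is counted from the separated molecules.

Take the single points one after another. For the first, from B3LYP-D3(BJ)/def2-SVP to B3LYP-D3(BJ)/6-31G(d)//B3LYP-D3(BJ)/def2-SVP the barrier, counted from the separated molecules, falls by 1.4 kcal/mol; both barriers are in electronic energy in the gas phase. For the second, from B3LYP-D3(BJ)/def2-SVP to B3LYP-D3(BJ)/def2-TZVP//B3LYP-D3(BJ)/def2-SVP the barrier, counted from the separated molecules, rises by 4.2 kcal/mol; both barriers are in electronic energy in the gas phase.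

With the shifts settled, what are the barriers themselves? The saddle point as optimised carries a barrier that comes to 13.4 kcal/mol in electronic energy above the separated molecules at B3LYP-D3(BJ)/def2-SVP in the gas phase. The first single point yields a barrier that comes to 12.0 kcal/mol in electronic energy above the separated molecules at B3LYP-D3(BJ)/6-31G(d)//B3LYP-D3(BJ)/def2-SVP in the gas phase. The second single point yields a barrier that comes to 17.6 kcal/mol in electronic energy above the separated molecules at B3LYP-D3(BJ)/def2-TZVP//B3LYP-D3(BJ)/def2-SVP in the gas phase.

The step ends in the product with its new ring. What energy separates the two sides of the step? The optimised minima give a reaction energy that comes to -63.9 kcal/mol in electronic energy between the separate, relaxed molecules of the two sides at B3LYP-D3(BJ)/def2-SVP in the gas phase. The first single point yields a reaction energy that comes to -66.0 kcal/mol in electronic energy between the separate, relaxed molecules of the two sides at B3LYP-D3(BJ)/6-31G(d)//B3LYP-D3(BJ)/def2-SVP in the gas phase. The second single point yields a reaction energy that comes to -55.6 kcal/mol in electronic energy between the separate, relaxed molecules of the two sides at B3LYP-D3(BJ)/def2-TZVP//B3LYP-D3(BJ)/def2-SVP in the gas phase.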